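A nitrogen with four substituents and a formal positive charge, next to an oxygen with a formal negative charge, stands at the centre of this step: `C=C(N)[N+:9](N)([O-:5])[CH2:2]C>>C=C(N)[N:9](N)[O:5][CH2:2]C`. A class here gathers steps in which the same bonds change; in this step a carbon-oxygen bond forms and a carbon-nitrogen bond breaks; its fellow members are steps that start from one molecule, from a public data set, recomputed here. In the steps of one class the same bonds change and the same ones share an atom; the members have at most 10 non-hydrogen atoms.

Which groups sit on N9 in the reactant? There are four: O5, an unsubstituted amino group, an ethyl group attached through its methylene carbon C2, and a vinyl carbon. That vinyl carbon bears a second unsubstituted amino group, and its double bond runs to a terminal methylene carbon. The formal charges on N9 and O5 cancel, and the molecule is neutral overall.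

What sits at the other two reacting atoms? Besides N9, C2 bears two hydrogens and a methyl group. O5 is a terminal oxygen, bonded to N9 alone.

Which bonds change? C2-O5 forms and C2-N9 breaks. C2 and O5 are both neighbours of N9 in the reactant, so the new bond joins two atoms that share that nitrogen.

What is new in the product? N9, now neutral, bears three substituents. O5, also neutral, bears N9 and the ethyl group, which is attached to it through C2.

In this class one molecule passes through the saddle point; its barriers here are measured from the minimum at the reactant end of the path, at B3LYP-D3(BJ)/def2-SVP, on that level's own geometries and harmonic frequencies, the gas ideal at 1 atm, 298.15 K. A Gibbs free energy of activation adds to the electronic barrier the changes in zero-point energy, thermal enthalpy and, times minus the temperature, entropy. This step's barrier: 57.0 kcal/mol in electronic energy, 54.1 kcal/mol in free energy; the correction is -2.9 kcal/mol. A lone molecule gives up neither its translation nor much of its rotation on the way up, so the entropy term stays small: -0.7 kcal/mol. 137 steps counted for the class: a median correction of -2.3 kcal/mol, four in five between -3.4 kcal/mol and -0.6 kcal/mol; this step's correction lies inside that range. On a further step of the class take 2.3 kcal/mol off the electronic barrier and keep a margin of 1.7 kcal/mol: that held in at least four of five counted steps. Here: 57.0 kcal/mol less 2.3 kcal/mol leaves 54.7 kcal/mol, against 54.1 kcal/mol computed: 0.6 kcal/mol apart, inside the margin.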